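Here is the molecule I wanted to walk through with you: `c1c(C(=O)O)ncc(n1)C(=O)Nc1nc(-c2ccc(OC)c(C(F)(F)F)c2)c([CH2:7][N:1]2[CH2:9][CH2:3][CH2:8][C:4]([CH3:6])([CH2:5]2)[CH3:2])s1`. Start at the methoxy group on the benzene ring, with a trifluoromethyl group beside it on that ring. The benzene ring is bonded to a thiazole. The thiazole carbon between its sulfur and its nitrogen carries an amide nitrogen, and that amide leads out to a pyrazine ending in a carboxylic acid. Leave that arm and go to the thiazole carbon bonded to sulfur on the other side. It holds the methylene C7, and C7 is bonded to N1 of a piperidine.

Coordinates and energies rest on the neural network potential OrbMol v2.

The moving part is that ring, traced along C9-C3-C8-C4-C5-N1 and closed by the bond from C9 back to N1. The thiazole arm hangs from N1 through C7, and the methyl groups C2 and C6 both ride on C4.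

What happens here is a piperidine ring moving out of its chair.

The drawing leaves plenty open. Which way do the groups on C4 and N1 point at the start? Is that chair the lower of the pair? Where does the ring come to rest? How much does the pucker change along the path, and does N1 change its shape? What does the trip cost?

The chair is the one in which C6 on C4 is equatorial, C2 on C4 is axial and C7 on N1 is equatorial. Whether this chair is the lower of the two was not computed. From the chair the ring passes to a twist-boat. At the saddle point the total pucker of the ring comes to 0.58 Å; it is 0.57 Å in the chair and 0.79 Å in the twist-boat. At the saddle point the total of the bond angles around N1 comes to 329°; it is about 335° in the chair and about 335° in the twist-boat.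

The potential imitates ωB97M-V with def2-TZVPD.

Now for the cost of the walk.

Barriers count from the first minimum, as gas-phase electronic energy.

Leaving the chair takes a barrier of 11.1 kcal/mol.

One initial conformer stands behind the barrier.

Counted from the start, the final form is 5.1 kcal/mol higher. From there the ring faces a barrier of 6.0 kcal/mol for the way back.

The opposite chair lies beyond this step and was left out.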